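Notes on `CCC[C@@H:8](C)[C:3](=O)[CH:5]=[N+:6]=[N-:2]`, so I can find my way back into this step later.

Start with what sits where. C3 is the carbonyl carbon. On one side it carries C8, a stereocentre with a methyl group, a propyl chain and one hydrogen. On the other side it carries C5, which has one hydrogen and the diazo unit, with a formal positive charge on N6 and a formal negative charge on the terminal N2.

As drawn, from left to right, this step is a Wolff rearrangement.

The product side is `CCC[C@@H:8](C)[CH:5]=[C:3]=O` and `[N:6]#[N:2]`, and comparing the drawings shows that C8 has changed its partner from C3 to C5. So C8-C5 forms, C8-C3 breaks and C5-N6 breaks, while C3-C5 rises to a double bond and N6-N2 to a triple bond. N6 and N2 leave as dinitrogen, and C3 keeps its oxygen.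

The saddle point and the minima on both sides were optimised at B3LYP-D3(BJ)/def2-SVP in the gas phase. Every other level here is a single point on those geometries.

What is open: how high is the saddle point above the reactant at the geometry's own level? What does M06-2X/def2-TZVP give on those structures, and what does ωB97X-D/def2-SVP give? How far does each of these stand from the geometry's own level? And what separates the two ends of the step at each level?

Unless something else is named, an energy here is an electronic energy at B3LYP-D3(BJ)/def2-SVP in the gas phase, and a barrier is counted from the reactant at its lowest located minimum. For the step as drawn, the calculation finds a barrier of 42.2 kcal/mol in electronic energy above the reactant at its lowest located minimum at B3LYP-D3(BJ)/def2-SVP in the gas phase.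

Now the single points. The step has a barrier of 37.5 kcal/mol in electronic energy above the reactant at its lowest located minimum at M06-2X/def2-TZVP//B3LYP-D3(BJ)/def2-SVP in the gas phase. The next level uses the basis set of the geometry's own level with a different functional. There the step shows a barrier of 44.1 kcal/mol in electronic energy above the reactant at its lowest located minimum at ωB97X-D/def2-SVP//B3LYP-D3(BJ)/def2-SVP in the gas phase.

Now the other end of the step, `CCC[C@@H](C)C=C=O` with dinitrogen set against the reactant. The optimised structures give a reaction energy in electronic energy between the separate, relaxed molecules of the two sides at B3LYP-D3(BJ)/def2-SVP in the gas phase that comes to -21.5 kcal/mol. The first single-point level yields a reaction energy in electronic energy between the separate, relaxed molecules of the two sides at M06-2X/def2-TZVP//B3LYP-D3(BJ)/def2-SVP in the gas phase that comes to -31.1 kcal/mol. For the remaining level I note a reaction energy in electronic energy between the separate, relaxed molecules of the two sides at ωB97X-D/def2-SVP//B3LYP-D3(BJ)/def2-SVP in the gas phase that comes to -24.2 kcal/mol.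

Last, the shifts of the barrier against the geometry's own level, in the same order. In electronic energy in the gas phase, the change from B3LYP-D3(BJ)/def2-SVP to M06-2X/def2-TZVP//B3LYP-D3(BJ)/def2-SVP lowers the barrier, counted from the reactant at its lowest located minimum, by 4.6 kcal/mol. And for the remaining level, in electronic energy in the gas phase, the change from B3LYP-D3(BJ)/def2-SVP to ωB97X-D/def2-SVP//B3LYP-D3(BJ)/def2-SVP raises the barrier, counted from the reactant at its lowest located minimum, by 1.9 kcal/mol.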